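`C=[CH:7][CH:1](N)[N:5]=[O:6]`

Take C1 of the reactant: on this one carbon you find an amino group, a hydrogen, a vinyl group attached through C7 and a nitroso group attached through N5. The step as drawn is `C=[CH:7][CH:1](N)[N:5]=[O:6]>>C=[CH:7]/[N+:5]([O-:6])=[CH:1]/N`. What changes in this step is this: a carbon-nitrogen bond forms, a carbon-carbon bond breaks, a carbon-nitrogen single bond becomes a double bond and a nitrogen-oxygen double bond becomes a single bond; the class of this step holds steps that start from one molecule, taken from a public data set and computed anew, that share one pattern of such changes with it. Membership goes by the changing bonds and by which of them share an atom, not by what else the molecule bears; the largest member has 9 non-hydrogen atoms.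

Which atoms carry those changes? Start at the vinyl group. Its inner carbon, C7, bears one hydrogen and the methylene end, and its remaining neighbour in the reactant is C1. C1-C7 breaks and C7-N5 forms, which puts the vinyl group on N5 in place of C1. And the nitroso group? In the reactant N5 has two neighbours, C1 and O6. N5-O6 drops to a single bond, and C1-N5 rises to a double bond. What do you have in the product? You have a nitrone: N5 has three neighbours, C1, C7 and O6, and carries a formal positive charge, while O6 carries a formal negative charge. C1 now bears the amino group, its hydrogen and the double bond to N5. And the saddle point? There, three of the four labelled atoms form a ring, and the other labelled atom lies outside it.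

Geometries from B3LYP-D3(BJ)/def2-SVP; on them electronic energies in the gas phase, barriers from the minimum at the reactant end of the path. This step's barrier is 32.5 kcal/mol at B3LYP-D3(BJ)/def2-SVP and 35.9 kcal/mol at ωB97M-V/def2-TZVP: it moves by +3.4 kcal/mol. Eight of ten of the 33 steps of its class computed alike show a move between +2.6 kcal/mol and +5.7 kcal/mol, with a median of +4.0 kcal/mol: this step lies inside that span. In eight of ten or more of these steps the class's median, added to the barrier at B3LYP-D3(BJ)/def2-SVP, gave the barrier at ωB97M-V/def2-TZVP to within 1.7 kcal/mol: on a next step of the class computed alike allow for that much. This step's own barriers, 32.5 kcal/mol at B3LYP-D3(BJ)/def2-SVP and 35.9 kcal/mol at ωB97M-V/def2-TZVP, differ by 3.4 kcal/mol; once the median is added the distance is 0.6 kcal/mol (the sum: 36.5 kcal/mol): within the allowance. The 33 steps counted include this step.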